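`CCC[CH2:5][S:4][S@:7](C(C)(C)C)=[O:2]>>CCC[CH:5]=[S:4].CC(C)(C)[S:7][OH:2]`

`CC(C)(C)[S@:7](=[O:2])[S:4][CH2:5]c1cc(F)cc(F)c1>>CC(C)(C)[S:7][OH:2].Fc1cc(F)cc([CH:5]=[S:4])c1`

Each of the two reactions drawn here, read from left to right, is a syn elimination of a thiosulfinate over five centres, giving a thiocarbonyl compound and a sulfenic acid.

Same in the propyl member and the 3,5-difluorophenyl member: a tert-butyl group on S7, O2 double-bonded to S7, S7 singly bonded to S4, and S4 singly bonded to the carbon C5. C5 carries H5, a second hydrogen and one further group. The reacting atoms are H5, C5, S4, S7 and O2, and at the transition state they form a ring of five atoms.

Bond changes, the same for both: the H5-O2 bond forms, and the H5-C5 bond and the S4-S7 bond break. C5-S4 rises to a double bond. S7-O2 drops to a single bond.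

The one changed group is the further group on C5. In the propyl member it is a straight chain of three carbons, and S4 carries a butyl chain ending in C5. In the 3,5-difluorophenyl member it is a benzene ring bonded to C5, with a fluorine atom on each of the two ring carbons meta to C5. Either way the group stands directly on a reacting atom, one that loses a bond to H5. None of the bonds inside the group is drawn as changing.

Each reaction gives two products. One is the same sulfenic acid in both, with the tert-butyl group on S7, S7 bonded to O2, and O2 bonded to the former H5. The other is a thiocarbonyl compound with C5 double-bonded to S4, and C5 still holds the varied group and its remaining hydrogen.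

Both members' barriers are counted from the reactant at its lowest located minimum; the geometries come from the gas phase for both media; every barrier below is an electronic energy at B3LYP-D3(BJ)/def2-SVP; a gap is called only where it is larger than 1.0 kcal/mol.

In the gas phase one finds a barrier of 17.2 kcal/mol for the propyl member and of 14.5 kcal/mol for the 3,5-difluorophenyl member; between the two lies a gap of 2.7 kcal/mol, the 3,5-difluorophenyl member being the lower.

In a conductor-like polarizable continuum model of toluene the barrier is 17.8 kcal/mol for the propyl member and 14.9 kcal/mol for the 3,5-difluorophenyl member; the 3,5-difluorophenyl member's is the lower by 2.9 kcal/mol.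

Going from the gas phase to the conductor-like model of toluene, the barrier of the propyl member moves by +0.6 kcal/mol, that of the 3,5-difluorophenyl member by +0.4 kcal/mol; taken as the 3,5-difluorophenyl member's barrier less the propyl member's, the gap is -2.7 kcal/mol in the gas phase and -2.9 kcal/mol in the conductor-like model of toluene, a move of 0.2 kcal/mol.

Over 79 counted pairs, made of 61 reactions of this class, by size, the median move is 0.5 kcal/mol for a barrier and 0.2 kcal/mol for a gap, and eight gaps of ten move by 0.4 kcal/mol or less; among the 40 pairs with a called gap in the gas phase the order is the same in the conductor-like model of toluene for 36, the other way round for none and too close to call for 4; this pair is among those counted.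

Where a further pair of the class comes in, carry the gap over from the gas phase to the conductor-like model of toluene unchanged and allow 0.4 kcal/mol, which covers eight cases of ten; a single barrier is another matter: its median move, 0.5 kcal/mol, is at least twice the gap's, 0.2 kcal/mol; how true the continuum model is lies outside these numbers.

With 0.2 kcal/mol, the move of this pair's gap lies within the allowance of 0.4 kcal/mol; and the order stands: the lower barrier is the 3,5-difluorophenyl member's in the gas phase and in the conductor-like model of toluene.

How often such an estimate holds was counted on some computed cases of the class; for further cases it may hold less often.

A basis as small as def2-SVP describes oxidised sulfur poorly. Outside that comparison, on the same geometries, the more reliable ωB97M-V/def2-TZVP gives gas-phase barriers of 27.8 kcal/mol for the propyl member and 23.9 kcal/mol for the 3,5-difluorophenyl member.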